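Look at what sits on the reacting atoms in `C=[C:8]1[O:4][CH2:6][C:9]1(C)C>>C=[C:8]=[C:9](C)C.[O:4]=[CH2:6]`: C9 bears two methyl groups, C8 bears a methylene group through a double bond, and C6 bears two hydrogens. A carbon-carbon bond breaks, a carbon-oxygen bond breaks, a carbon-carbon single bond becomes a double bond and a carbon-oxygen single bond becomes a double bond: this step and the other members of its class, steps that start from one molecule, taken from two public data sets and computed anew, share this pattern of bonds. The class takes in which changing bonds share an atom and leaves out all else in a structure; in size the members go up to 9 non-hydrogen atoms. What are you looking at in the reactant? `C=[C:8]1[O:4][CH2:6][C:9]1(C)C` is an oxetane, a four-membered ring in which O4 links C8 to C6 and C9 joins C6 back to C8. With O4 on the double-bonded C8, that corner of the ring is an enol ether. C9 has four carbon neighbours and no hydrogen. Which bonds change? C9-C6 breaks and C8-O4 breaks; these two stand opposite each other in the ring, so the molecule comes apart into two fragments. C9-C8 rises to a double bond, and C6-O4 rises to a double bond. At the saddle point, C8, O4, C6 and C9 form a ring of four reacting atoms. And what comes out? `C=[C:8]=[C:9](C)C` is an allene, with C8 now carrying two double bonds, one to its methylene carbon and one to C9. `[CH2:6]=[O:4]` is formaldehyde, with O4 as the carbonyl oxygen on C6. Counted from the minimum at the reactant end of the path: electronic energies, gas phase, geometries from B3LYP-D3(BJ)/def2-SVP throughout. 79.2 kcal/mol at B3LYP/def2-SVP, 78.8 kcal/mol at B3LYP-D3(BJ)/def2-SVP: this step's barrier moves by -0.4 kcal/mol between the two. The 99 steps of its class computed alike show -0.5 kcal/mol in the median for that change, eight of ten between -0.8 kcal/mol and -0.2 kcal/mol: this step lies inside that span. The barrier at B3LYP/def2-SVP with the class's median added came within 0.3 kcal/mol of the barrier at B3LYP-D3(BJ)/def2-SVP in eight of ten or more of these steps: allow for as much on a next step of the class. Taken as it is, this step's barrier at B3LYP/def2-SVP misses the one at B3LYP-D3(BJ)/def2-SVP by 0.4 kcal/mol; the class's median added gives a sum of 78.7 kcal/mol, 0.1 kcal/mol away: within the allowance. This step belongs to the 99 steps counted.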